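`CC(C)[C:2]#[N+:7][O-:3].C[C:4]#[C:8]C(F)(F)F>>CC(C)[c:2]1[n:7][o:3][c:4](C)[c:8]1C(F)(F)F`

`CC(C)[C:2]#[N+:7][O-:3].C[C:4]#[C:8]Br>>CC(C)[c:2]1[n:7][o:3][c:4](C)[c:8]1Br`

The two reactions drawn here belong to one class: read from left to right, each is a 1,3-dipolar cycloaddition of a nitrile oxide to an alkyne.

The single change between the two structures is the group on C8 of the alkyne: the trifluoromethyl member has a trifluoromethyl group there, the bromo member a bromine atom. All other atoms are the same in both members. One molecule is the nitrile oxide, with an isopropyl group on C2, C2 triple-bonded to N7, and N7 bonded to O3; N7 carries the formal plus charge and O3 the formal minus charge. The other is the alkyne, with a methyl group on C4 and a triple bond from C4 to C8. In both members two new bonds form, C2-C8 and O3-C4, and no bond breaks. C2 and O3 are the two ends of the nitrile oxide, C4 and C8 the two ends of the alkyne triple bond. The changed group sits directly on a reacting atom: C8 is one end of the new C2-C8 bond. The products are isoxazoles, each a five-membered ring that runs C2, N7, O3, C4, C8 and closes back on C2, with the isopropyl group, the methyl group and the changed group still on their carbons.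

Either member's barrier starts from the separated molecules; both kinds of energy rest on the geometries computed at B3LYP-D3(BJ)/def2-SVP, and the harmonic frequencies are computed there too; a gap is called only where it is larger than 1.0 kcal/mol; the numbers compared are barriers at B3LYP-D3(BJ)/def2-SVP in the gas phase; to get the zero-point-corrected energy, the harmonic vibrations' zero-point energy is added to the electronic energy.

In electronic energy the calculation gives 5.6 kcal/mol for the trifluoromethyl member and 10.0 kcal/mol for the bromo member; between the two lies a gap of 4.4 kcal/mol, the trifluoromethyl member being the lower.

In the zero-point-corrected energy one finds a barrier of 6.4 kcal/mol for the trifluoromethyl member and of 10.7 kcal/mol for the bromo member; the gap is 4.3 kcal/mol, and the lower barrier is the trifluoromethyl member's.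

Going from electronic energy to the zero-point-corrected energy, the barrier of the trifluoromethyl member moves by +0.8 kcal/mol, that of the bromo member by +0.7 kcal/mol: the gap (the bromo member's barrier less the trifluoromethyl member's) goes from +4.4 kcal/mol to +4.3 kcal/mol and so moves by 0.1 kcal/mol.

With 244 pairs of 171 reactions of this class counted, the median size of a barrier's move is 0.6 kcal/mol, that of a gap's move 0.1 kcal/mol; 0.3 kcal/mol or less is the move of eight gaps in ten; of the 130 pairs with a called gap in electronic energy the order is the same in the zero-point-corrected energy for 126, the other way round for none and too close to call for 4; the class's count takes in this pair too.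

With a further pair of the class in view, the gap in electronic energy stands for the gap in the zero-point-corrected energy, give or take 0.3 kcal/mol in eight cases of ten; a single barrier is another matter: its median move, 0.6 kcal/mol, is at least twice the gap's, 0.1 kcal/mol; these numbers are on the change of the kind of energy alone, not on how true the harmonic treatment is.

This pair's own move of the gap, 0.1 kcal/mol, lies within the 0.3 kcal/mol that covers eight cases of ten; the order of the two holds, with the trifluoromethyl member the lower in electronic energy as in the zero-point-corrected energy.

How often such an estimate holds was counted on some computed cases of the class; for further cases it may hold less often.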